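In the reactant `CC(C)(C)O/[CH:3]=[CH:2]/[CH2:6][O:7][C:1](C)=[CH2:5]`, the ether oxygen O7 joins two unsaturated pieces. On one side stands C1, which carries a methyl group and a double bond to the methylene end C5. On the other side stands the methylene C6, then the double bond C2-C3, and C3 bears a tert-butoxy group.

Which bonds must change to reach `CC(C)(C)O[C@@H:3]([CH2:5][C:1](C)=[O:7])[CH:2]=[CH2:6]`? C5-C3 forms and O7-C6 breaks. C1-O7 rises to a double bond, and so does C6-C2. C5-C1 drops to a single bond, and C2-C3 drops to a single bond as well. The reacting atoms form a ring of six atoms at the transition state, and its shape is a boat.

How high should the climb be? The forecaster reasoned that the methyl group on C1 would support the developing carbonyl group and ease the step somewhat. It thought that the tert-butoxy group on C3 might help the new bond along, but that its size would cost energy in the boat. The forecaster expected the boat to lie above a chair arrangement, and it guessed accordingly.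

What should the step release? The forecaster argued that a carbonyl group and a carbon-carbon single bond would be gained in exchange for a carbon-carbon double bond and an ether bond. It reasoned that the loss of the tert-butoxy enol ether would take back a part of this gain.

A convention comes before any energy: what follows is electronic energy at ωB97M-V/def2-TZVP on geometries from B3LYP-D3(BJ)/def2-SVP in the gas phase wherever nothing else is named, with each barrier counted from the reactant at its lowest located minimum. For this saddle point the calculation gives a barrier in electronic energy above the reactant at its lowest located minimum at ωB97M-V/def2-TZVP//B3LYP-D3(BJ)/def2-SVP in the gas phase that comes to 33.1 kcal/mol. Concerning the height of the climb, the blind forecast of 31.0 kcal/mol for the barrier in electronic energy above the reactant at its lowest located minimum at ωB97M-V/def2-TZVP//B3LYP-D3(BJ)/def2-SVP in the gas phase lies 2.1 kcal/mol under the calculated value.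

The balance between the two sides is a reaction energy in electronic energy between the separate, relaxed molecules of the two sides at ωB97M-V/def2-TZVP//B3LYP-D3(BJ)/def2-SVP in the gas phase that comes to -18.1 kcal/mol. The blind forecast of -18.0 kcal/mol for the reaction energy in electronic energy between the separate, relaxed molecules of the two sides at ωB97M-V/def2-TZVP//B3LYP-D3(BJ)/def2-SVP in the gas phase lies 0.1 kcal/mol over the calculated value and counts as a hit.

From where else can the climb be counted? The path itself ends in a minimum on the reactant side, and from there one finds a barrier in electronic energy above the minimum at the reactant end of the path at ωB97M-V/def2-TZVP//B3LYP-D3(BJ)/def2-SVP in the gas phase that comes to 32.9 kcal/mol.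

What do other levels make of the same geometries? Keeping the structures of the saddle point and of the minima on both sides as B3LYP-D3(BJ)/def2-SVP gave them, the barrier in electronic energy above the reactant at its lowest located minimum in the gas phase is 27.1 kcal/mol at B3LYP-D3(BJ)/def2-SVP, 30.0 kcal/mol at B3LYP/6-31G(d), 25.5 kcal/mol at B3LYP-D3(BJ)/6-31G(d), 31.1 kcal/mol at PBE0-D3(BJ)/def2-SVP and 33.1 kcal/mol at ωB97M-V/def2-TZVP. Against the geometry's own level, in electronic energy in the gas phase, the change from B3LYP-D3(BJ)/def2-SVP to B3LYP/6-31G(d)//B3LYP-D3(BJ)/def2-SVP raises the barrier, counted from the reactant at its lowest located minimum, by 3.0 kcal/mol. With the dispersion term kept, in electronic energy in the gas phase, the change from B3LYP-D3(BJ)/def2-SVP to B3LYP-D3(BJ)/6-31G(d)//B3LYP-D3(BJ)/def2-SVP lowers the barrier, counted from the reactant at its lowest located minimum, by 1.6 kcal/mol. For the other functional, in electronic energy in the gas phase, the change from B3LYP-D3(BJ)/def2-SVP to PBE0-D3(BJ)/def2-SVP//B3LYP-D3(BJ)/def2-SVP raises the barrier, counted from the reactant at its lowest located minimum, by 4.1 kcal/mol.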